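`CC(C)[C:2]1=[C:1](Cl)[C:10](=[O:5])[C:9](=[O:4])[O:7]1>>CC(C)[C:2]([C:1](Cl)=[C:10]=[O:5])=[O:7].[C-:9]#[O+:4]`

`Cl[C:1]1=[C:2](c2ccoc2)[O:7][C:9](=[O:4])[C:10]1=[O:5]>>[O+:4]#[C-:9].Cl[C:1]([C:2](c1ccoc1)=[O:7])=[C:10]=[O:5]`

The pair shown is made of two reactions of a single class: from left to right as drawn, a loss of carbon monoxide from a furan-2,3-dione to an alpha-oxoketene each time.

The isopropyl member and the 3-furyl member share the same five-membered ring on the left-hand side, which carries a chlorine substituent and two adjacent carbonyl groups. In each, the ring atoms are C2, C1, C10, C9 and O7; C1 bears the chlorine, and O5 and O4 are the carbonyl oxygens on C10 and C9. The right-hand side of each holds two separate molecules: carbon monoxide, made of C9 and O4, and an open-chain alpha-oxoketene with C2 as its ketone carbon, O7 as the ketone oxygen, and C10 as the ketene carbon bearing O5. Relative to the left-hand side, O7-C9 and C9-C10 are gone, and the ring is lost with them. O7-C2 rises to a double bond, C10-C1 rises to a double bond, C9-O4 rises to a triple bond, and C1-C2 drops to a single bond. The changed group is the substituent on C2: an isopropyl group in the isopropyl member, a 3-furyl group in the 3-furyl member. On both sides it sits on C2, an atom whose bonds change, next to O7 and C1. On the left-hand side, C9 and C10 lie further off.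

For both members the reaction energy is taken between the separate, relaxed molecules of the two sides, right-hand side less left-hand side; which member has the lower, that is the more negative, reaction energy is said only for differences above 1.0 kcal/mol; in the solvent model no structure is relaxed again: reactants and products stand as optimised in the gas phase; neither the kind of energy nor the level changes: each number is an electronic reaction energy at B3LYP-D3(BJ)/def2-SVP. The isopropyl member's reaction energy in the gas phase amounts to 25.3 kcal/mol, the 3-furyl member's to 28.6 kcal/mol, so that the isopropyl member lies 3.3 kcal/mol lower. Taken in a conductor-like polarizable continuum model of toluene, the reaction energy is 26.6 kcal/mol in the isopropyl member's case and 29.9 kcal/mol in the 3-furyl member's; the isopropyl member's reaction energy is the lower of the two, by 3.3 kcal/mol. Subtracting the isopropyl member's reaction energy from the 3-furyl member's gives the energy of a formal exchange: the 3-furyl member's reaction forwards, the isopropyl member's backwards. The isopropyl member's reaction energy shifts by +1.3 kcal/mol between the gas phase and the conductor-like model of toluene; the 3-furyl member's shifts by +1.3 kcal/mol: the difference stays at +3.3 kcal/mol, the same to the tenth. Within the class (341 counted pairs from 235 reactions), one reaction energy shifts by 0.9 kcal/mol and a pair's difference by 0.2 kcal/mol (median sizes); in eight pairs out of ten the difference changes by 0.5 kcal/mol at most; a lower member can be named in the gas phase in 196 pairs: in the conductor-like model of toluene the same member is lower in 190, the other in none, and the call is too close in 6; this pair is part of that count. Looking ahead to the next pair of this class, the difference in the gas phase serves as the estimate in the conductor-like model of toluene, to within 0.5 kcal/mol eight times out of ten; of the 196 ranked pairs the ranking survives in 190; single reaction energies are shifted at least twice as much, 0.9 kcal/mol against 0.2 kcal/mol in the median; agreement between the two settings is counted; the accuracy of the continuum model is a separate matter. In this pair the difference is the same to the tenth at both settings, within the rule's 0.5 kcal/mol; in the gas phase as in the conductor-like model of toluene, the lower reaction energy belongs to the isopropyl member.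

How often such an estimate holds was counted on some computed cases of the class; for further cases it may hold less often.

B3LYP-D3(BJ)/def2-SVP puts the gas-phase reaction energies too high: on the same geometries ωB97M-V/def2-TZVP gives +19.0 kcal/mol for the isopropyl member and +20.7 kcal/mol for the 3-furyl member.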